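Start with what you can read off the drawing, the groups on and next to the reacting atoms: `O=[C:2]=[CH2:1].CC(C)(C)[CH:7]=[C:5]=O>>CC(C)(C)[C@H:7]1[C:2](=O)[CH2:1][C:5]1=O`. As drawn, from left to right, this step is a [2+2] cycloaddition of two ketenes to a cyclobutane-1,3-dione.

What sits where? The left-hand molecule is ketene itself: C1 is a methylene end carrying two hydrogens, and it is doubly bonded to C2, which is in turn doubly bonded to an oxygen. C2 carries no hydrogen and no carbon group. The right-hand molecule is tert-butylketene, with the same chain of atoms: C7 is doubly bonded to C5, and C5 is doubly bonded to its oxygen. C7 carries one hydrogen and a tert-butyl group, so a carbon with three methyl groups stands right next to a reacting atom.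

Which bonds must change, then? Each ketene offers a terminal carbon and a carbonyl carbon, and the drawn product pairs them crosswise. The methylene end of ketene bonds to the carbonyl carbon of tert-butylketene: C1-C5 forms. The substituted end of tert-butylketene bonds to the carbonyl carbon of ketene: C2-C7 forms. That makes two new carbon-carbon bonds, and each ketene gives up one double bond: C1-C2 drops to a single bond, and C7-C5 drops to a single bond. The oxygens stay doubly bonded to C2 and C5.

What is new in the product? A four-membered ring of carbons, in which the carbonyl carbons C2 and C5 stand opposite each other, linked on one side by the methylene C1 and on the other by C7, which now bears its hydrogen and the tert-butyl group between them.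

Barriers from the separated molecules, in electronic energy, in the gas phase, on geometries optimised at B3LYP-D3(BJ)/def2-SVP. The barrier of this step: 21.2 kcal/mol at M06-2X/def2-TZVP; 20.5 kcal/mol at ωB97M-V/def2-TZVP; the move, -0.7 kcal/mol. Over 99 steps of the class, computed alike, that change has a median of -0.4 kcal/mol; its middle eight tenths run from -1.3 kcal/mol to +0.2 kcal/mol: this step lies inside that span. A small median move, -0.4 kcal/mol: on a next step of this class computed alike allow for 0.9 kcal/mol around the barrier at M06-2X/def2-TZVP with the median added: so near the sum came to the barrier at ωB97M-V/def2-TZVP in eight of ten or more of these steps. Held against this step: the sum, 20.8 kcal/mol, lies 0.3 kcal/mol from the barrier at ωB97M-V/def2-TZVP, 20.5 kcal/mol: inside the allowance.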